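On seeing `[CH2:8]=[CH:6][O:1][CH2:7][C:9]#[C:4]c1ccoc1` beside `[CH2:7]=[C:9]=[C:4]([CH2:8][CH:6]=[O:1])c1ccoc1`, the forecaster thought at once of a shift in which six atoms trade their bonds in a single cyclic array. The drawn structures give the frame for that thought. A vinyl group, C6 and C8, hangs on the ether oxygen O1. O1 is bonded to the methylene carbon C7, C7 to the alkyne carbon C9, and C9 to C4, which carries the furan ring. In the product C8-C4 is a new bond, while O1-C7 is lost. The remaining four bonds of the chain change their order along with these, as the labelled equation `c1cc([C:4]#[C:9][CH2:7][O:1][CH:6]=[CH2:8])co1>>c1cc([C:4]([CH2:8][CH:6]=[O:1])=[C:9]=[CH2:7])co1` lays out.

The forecaster reasoned that no intermediate would intervene, and that the energy would climb to one saddle point before the descent to the aldehyde. It expected the making of a carbonyl group to provide a driving force. Against this, the forecaster argued that bending the linear alkyne should cost energy, and that lining up C4 with C8 across the ring would cost energy as well. The barrier was therefore expected to lie in the range that the forecaster thought usual for aliphatic shifts of this kind. The furan ring, in the forecaster's view, would change that figure only slightly. For the geometry, the forecaster pictured the lone pairs on O1 as a support for the partly broken bond to C7. It therefore expected that bond to be clearly stretched at the saddle point. The new carbon-carbon contact was expected to remain long there. Weighing the driving force against the stretched ether bond, the forecaster concluded that the transition state would be central.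

The geometry is the natural place to begin the comparison. In the optimised saddle point the reacting atoms form a ring of six atoms, and the new contact appears as C8-C4 measuring 2.21 Å at the transition state, against C8-C4 measuring 1.52 Å at the product end of the path. On this distance, the blind forecast of 2.20 Å for C8-C4 at the transition state is 0.01 Å shorter than the calculated value and counts as a hit. The ether bond starts from O1-C7 measuring 1.42 Å at the reactant end of the path, and the saddle point has O1-C7 measuring 1.81 Å at the transition state. The forecast of 1.95 Å for O1-C7 is 0.14 Å longer than the calculated value and counts as a hit.

Lengths alone leave open how much bonding has been exchanged, and bond orders are the measure used for that question; the charges are IAO charges and the bond orders are of Wiberg's kind, in the IAO basis, at B3LYP-D3(BJ)/def2-SVP. By this measure the calculation finds a C8-C4 bond order of 0.33 at the transition state and an O1-C7 bond order of 0.51. Set against the product values, C8-C4 has covered 34% of the way to its product bond order, and O1-C7 has covered 46% of the way to its product bond order. The four bonds that only change their order can be followed in the same way. The vinyl ether side of the ring shows a C6-O1 bond order of 1.36 and a C8-C6 bond order of 1.51. The propargyl side shows a C7-C9 bond order of 1.38 and a C9-C4 bond order of 2.30. A single index for the evenness of the changes in the forming and breaking bonds is available, namely a synchronicity of 0.85 at the transition state, and along the path the bonds change in one stage. On average the two forming and breaking bonds stand at 40% of their change in bond order at the transition state. As to where the saddle point lies on the path, the blind forecast that the transition state would be central does not hold: the saddle point is early.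

The energies come last, and their convention has to be fixed beforehand: energies are given in electronic energy at ωB97X-D/def2-SVP//B3LYP-D3(BJ)/def2-SVP in the gas phase, unless something else is named, and a barrier is counted from the minimum at the reactant end of the path. The two ends of the path are separated by a -22.3 kcal/mol reaction energy in electronic energy between the minima at the two ends of the path at ωB97X-D/def2-SVP//B3LYP-D3(BJ)/def2-SVP in the gas phase. The medium was probed with continuum models on the same structures. For the polar case, going from the gas phase to the SMD (solvation model based on density) continuum model of acetonitrile at B3LYP-D3(BJ)/def2-SVP, in electronic energy, moves the barrier, counted from the reactant at its lowest located minimum, by 0.1 kcal/mol, which counts as about the same. For the nonpolar case, going from the gas phase to the SMD (solvation model based on density) continuum model of toluene at B3LYP-D3(BJ)/def2-SVP, in electronic energy, moves the barrier, counted from the reactant at its lowest located minimum, by 0.0 kcal/mol, which counts as about the same. What is shown here concerns electronic energies on one set of geometries, and the choice of functional was varied on that set. With one alternative functional the climb comes out as a 26.9 kcal/mol barrier in electronic energy above the minimum at the reactant end of the path at B3LYP-D3(BJ)/def2-TZVP//B3LYP-D3(BJ)/def2-SVP in the gas phase. Another yields a 33.6 kcal/mol barrier in electronic energy above the minimum at the reactant end of the path at M06-2X/def2-TZVP//B3LYP-D3(BJ)/def2-SVP in the gas phase. The reference value of this discussion is a 34.2 kcal/mol barrier in electronic energy above the minimum at the reactant end of the path at ωB97X-D/def2-SVP//B3LYP-D3(BJ)/def2-SVP in the gas phase. Against that figure, the blind forecast of 30.0 kcal/mol for the barrier in electronic energy above the minimum at the reactant end of the path at ωB97X-D/def2-SVP//B3LYP-D3(BJ)/def2-SVP in the gas phase lies 4.2 kcal/mol under the calculated value.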